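Both reactants are four-membered rings that contain an ester group: `CN(C)C(=O)[C@H:7]1[CH2:4][C:2](=O)[O:3]1` and `CCC[C@H:7]1[CH2:4][C:2](=O)[O:3]1`. The ring runs from C7 through C4, C2 and O3 back to C7, with C4 a methylene and C2 the carbonyl carbon. C7 bears one hydrogen besides the group that varies. The reaction of the dimethylcarbamoyl member runs `CN(C)C(=O)[C@H:7]1[CH2:4][C:2](=O)[O:3]1>>CN(C)C(=O)[CH:7]=[O:3].O=[C:2]=[CH2:4]`, and the propyl member splits along the same four ring atoms. C4-C7 and O3-C2 break in the same step. C4-C2 rises to a double bond, and C7-O3 rises to a double bond. C2 keeps its doubly bonded oxygen, which ends up in the ketene `C=C=O`, the same fragment for both members. C7 and O3 leave as the aldehyde that carries the group, `CN(C)C(=O)[CH:7]=[O:3]` or `CCC[CH:7]=[O:3]`. The one change sits directly on C7, a reacting atom: the dimethylcarbamoyl member has an amide carbonyl carbon bonded to it, the propyl member a three-carbon chain.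

The forecaster pictured O3 pushing electron density toward C7 as C4-C7 stretched. It reasoned that C7 would take on positive character during that stretch. A propyl chain should support such charge at C7. The amide carbonyl should draw electron density from C7 and work against that charge. The forecaster thought that two adjacent carbonyl dipoles would repel in the amide product. The forecaster concluded that the propyl member would have the lower barrier, and it guessed the size of the gap as well.

Unless something else is named, an energy here is an electronic energy at ωB97M-V/def2-TZVP on geometries from B3LYP-D3(BJ)/def2-SVP in the gas phase, and a barrier is counted from the reactant at its lowest located minimum. On the order of the two members, the blind forecast that the propyl member would have the lower barrier holds: the barrier in electronic energy above the reactant at its lowest located minimum at ωB97M-V/def2-TZVP//B3LYP-D3(BJ)/def2-SVP in the gas phase for the propyl member, 57.8 kcal/mol, is lower than that for the dimethylcarbamoyl member, 59.8 kcal/mol. The blind forecast of 3.0 kcal/mol for the gap by which the propyl member would lie below the other, both barriers taken in electronic energy above the reactant at its lowest located minimum at ωB97M-V/def2-TZVP//B3LYP-D3(BJ)/def2-SVP in the gas phase, came out 1.0 kcal/mol too large, which counts as a hit. Between the two members, the barrier in electronic energy above the reactant at its lowest located minimum at ωB97M-V/def2-TZVP//B3LYP-D3(BJ)/def2-SVP in the gas phase of the dimethylcarbamoyl member lies 2.0 kcal/mol above that of the propyl member.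

The group stands on C7. The bond to ask about next is C4-C7, which joins that carbon to the methylene. In the optimised structures, C4-C7 at the transition state of the propyl member, 2.27 Å, is longer than that bond at the transition state of the dimethylcarbamoyl member, 2.15 Å. The other breaking bond is O3-C2, across the ring from C4-C7. Here O3-C2 at the transition state of the dimethylcarbamoyl member, 1.89 Å, is longer than that bond at the transition state of the propyl member, 1.76 Å. How far each bond has changed is read from bond orders, and bond orders are Wiberg bond orders in the IAO basis, at B3LYP-D3(BJ)/def2-SVP. Read over both breaking bonds, the two members are about the same in the mean share of their change in bond order that the two breaking bonds have made and the synchronicity, all at the transition state. At the transition state of the dimethylcarbamoyl member, O3-C2 and C4-C7 are about equally far along. Along the path, the transition state is late in both members. Beyond the saddle point the step ends at the separated aldehyde and ketene, where the reaction energy in electronic energy between the separate, relaxed molecules of the two sides at ωB97M-V/def2-TZVP//B3LYP-D3(BJ)/def2-SVP in the gas phase for the dimethylcarbamoyl member, 34.7 kcal/mol, is higher than that for the propyl member, 31.5 kcal/mol. Next to these stands a second pair of barriers: the barrier in electronic energy above the reactant at its lowest located minimum at B3LYP-D3(BJ)/def2-SVP in the gas phase for the dimethylcarbamoyl member, 55.5 kcal/mol, is higher than that for the propyl member, 54.1 kcal/mol. Does the C4-C7 distance at the transition state go along with the barrier here? In this pair the lower barrier in electronic energy above the reactant at its lowest located minimum at ωB97M-V/def2-TZVP//B3LYP-D3(BJ)/def2-SVP in the gas phase goes with the longer C4-C7 distance at the transition state.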